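How much does the geometry of a new alkene count for when a five-membered ring throws out sulfur dioxide?

Draw the reactant for yourself: `COC(=O)O[C:3]1=[CH:4][C@H:7](c2ccccc2)[S:1](=O)(=O)[CH2:5]1`. Walk around the ring and you meet S1, C5, C3, C4 and C7. S1 carries two oxygens and bridges C5 and C7. C5 is a methylene carbon, a double bond joins C3 and C4, C3 carries the carbonate group, and C7 carries the phenyl ring.

What has to happen? Here is the whole change: `COC(=O)O[C:3]1=[CH:4][C@H:7](c2ccccc2)[S:1](=O)(=O)[CH2:5]1>>COC(=O)O[C:3](/[CH:4]=[CH:7]/c1ccccc1)=[CH2:5].O=[S:1]=O`. Two bonds break, C7-S1 and C5-S1, and sulfur leaves the ring for good. You can read the rest off the drawing: C7-C4 rises to a double bond, C3-C5 rises to a double bond, and C4-C3 drops to a single bond.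

Where is the fork, then? Both paths share this list of bond changes, and you tell them apart by name. The E-alkene path ends in `[CH2:5]=[C:3](/[CH:4]=[CH:7]/c1ccccc1)OC(=O)OC`. The Z-alkene path starts from `COC(=O)O[C:3]1=[CH:4][C@@H:7](c2ccccc2)[S:1](=O)(=O)[CH2:5]1`, drawn with the opposite sense at C7, and ends in `C=C(/C=C\c1ccccc1)OC(=O)OC`. The two drawings of the reactant are just mirror images, and either enantiomer can take either path. Each path also releases `O=S=O`.

That leaves three open questions for you. How far has each breaking bond come at each saddle point? How high is each barrier? And does any distance at the saddle point go along with the barrier?

Take the E-alkene path. Its optimised saddle point shows lengths of 2.47 Å for C7-S1 and 2.14 Å for C5-S1 at the E-alkene transition state. A word on the yardstick for bond change: the bond orders are of Wiberg's kind, in the IAO basis, at B3LYP-D3(BJ)/def2-SVP. On that yardstick, C7-S1 has covered 63% of the way to its product bond order at the E-alkene transition state, and C5-S1 has covered 41% of the way to its product bond order. Which of the two breaking bonds has moved on further here? At the E-alkene transition state, C5-S1 is less advanced than C7-S1.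

Now turn to the Z-alkene path and put the same questions. Its saddle point has lengths of 2.53 Å for C7-S1 and 2.20 Å for C5-S1 at the Z-alkene transition state. C7-S1 has covered 67% of the way to its product bond order, and C5-S1 has covered 48% of the way to its product bond order.

Where do these saddle points lie along their paths? The transition state is central in both paths.

Time for energies, and one convention serves for all that comes: the level is ωB97M-V/def2-TZVP//B3LYP-D3(BJ)/def2-SVP in the gas phase and the energies are given in electronic energy, unless something else is named; a barrier is counted from the reactant at its lowest located minimum. What does each path come to from that common zero? From the E-alkene path to the Z-alkene path the barrier in electronic energy above the reactant at its lowest located minimum at ωB97M-V/def2-TZVP//B3LYP-D3(BJ)/def2-SVP in the gas phase goes up by 4.8 kcal/mol, from 29.2 kcal/mol to 34.0 kcal/mol. On those two barriers, the E-alkene path is favoured over the Z-alkene path, of the paths computed.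

What sets the two saddle points apart? Go one bond at a time, and keep your finger on the label. Take C7-S1: C7-S1 at the E-alkene transition state, 2.47 Å, is shorter than that bond at the Z-alkene transition state, 2.53 Å, and the share of its change in bond order that C7-S1 has made at the E-alkene transition state, 63%, and that at the Z-alkene transition state, 67%, are about the same. Now take C5-S1: C5-S1 at the Z-alkene transition state, 2.20 Å, is longer than that bond at the E-alkene transition state, 2.14 Å, and the share of its change in bond order that C5-S1 has made at the Z-alkene transition state, 48%, is larger than that at the E-alkene transition state, 41%.

What about the separated products at the end of each path? The reaction energy in electronic energy between the separate, relaxed molecules of the two sides at ωB97M-V/def2-TZVP//B3LYP-D3(BJ)/def2-SVP in the gas phase on the E-alkene path, 14.0 kcal/mol, is lower than that on the Z-alkene path, 16.8 kcal/mol. Then give the two barriers a second look: the barrier in electronic energy above the reactant at its lowest located minimum at B3LYP-D3(BJ)/def2-SVP in the gas phase on the Z-alkene path, 18.8 kcal/mol, is higher than that on the E-alkene path, 15.5 kcal/mol.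

Does the C5-S1 distance at the transition state go along with the barrier?

In this pair the lower barrier in electronic energy above the reactant at its lowest located minimum at ωB97M-V/def2-TZVP//B3LYP-D3(BJ)/def2-SVP in the gas phase goes with the shorter C5-S1 distance at the transition state.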